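`FC(F)(F)[C:9]([CH:7]=[CH2:1])=[CH2:4].O=C[CH:8]=[CH2:6]`

Two bonds have to be made: C1-C6 forms and C4-C8 forms. Nothing is broken outright. C1-C7 drops to a single bond, C9-C4 drops to a single bond, C6-C8 drops to a single bond, and C7-C9 rises to a double bond. The diene `[CH2:1]=[CH:7][C:9](=[CH2:4])C(F)(F)F` carries its trifluoromethyl group on C9. The partner `[CH2:6]=[CH:8]C=O` carries its aldehyde group on C8. The product `O=C[C@@H:8]1[CH2:6][CH2:1][CH:7]=[C:9](C(F)(F)F)[CH2:4]1` is a ring of six carbon atoms, with the aldehyde group on C8 and the trifluoromethyl group still on C9.

What has to be known about the saddle point? In the optimised structure the reacting atoms form a ring of six atoms, the arrangement is exo, and the diene is s-cis. This structure, and the minima on both sides of it, were found at B3LYP-D3(BJ)/def2-SVP in the gas phase. Every other level named below is a single point on those geometries.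

How high is the barrier, and how does the number depend on the level that is asked? Before any energy, the convention must be fixed: what follows is electronic energy at B3LYP-D3(BJ)/def2-SVP in the gas phase wherever nothing else is named, with each barrier counted from the separated molecules.

What does it do to take the same method with another basis set? In the calculation, set against B3LYP-D3(BJ)/def2-SVP, B3LYP-D3(BJ)/6-31G(d)//B3LYP-D3(BJ)/def2-SVP moves the barrier, counted from the separated molecules, by 0.4 kcal/mol, which counts as about the same, both in electronic energy in the gas phase.

What happens at the level whose name differs from that one only by the missing correction term? Here, set against B3LYP-D3(BJ)/def2-SVP, B3LYP/6-31G(d)//B3LYP-D3(BJ)/def2-SVP raises the barrier, counted from the separated molecules, by 8.0 kcal/mol, both in electronic energy in the gas phase.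

And what of the last level, where both parts of the name are different? For this one, set against B3LYP-D3(BJ)/def2-SVP, PBE0-D3(BJ)/def2-TZVP//B3LYP-D3(BJ)/def2-SVP moves the barrier, counted from the separated molecules, by 0.6 kcal/mol, which counts as about the same, both in electronic energy in the gas phase.

Shifts alone leave the heights themselves open. What is the number at the geometry's own level? The calculation finds a barrier of 8.9 kcal/mol in electronic energy above the separated molecules at B3LYP-D3(BJ)/def2-SVP in the gas phase. With the other basis set the saddle point has a barrier of 8.5 kcal/mol in electronic energy above the separated molecules at B3LYP-D3(BJ)/6-31G(d)//B3LYP-D3(BJ)/def2-SVP in the gas phase. The next level in the same order yields a barrier of 16.9 kcal/mol in electronic energy above the separated molecules at B3LYP/6-31G(d)//B3LYP-D3(BJ)/def2-SVP in the gas phase. The last single point comes out as a barrier of 9.5 kcal/mol in electronic energy above the separated molecules at PBE0-D3(BJ)/def2-TZVP//B3LYP-D3(BJ)/def2-SVP in the gas phase.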